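`[CH2:7]=[CH:9][CH:4]=[CH2:2].CC(C)[CH:1]=[O:3]>>CC(C)[C@H:1]1[CH2:7][CH:9]=[CH:4][CH2:2][O:3]1`

`F/[CH:2]=[CH:4]/[CH:9]=[CH2:7].CC(C)[CH:1]=[O:3]>>CC(C)[C@@H:1]1[CH2:7][CH:9]=[CH:4][C@@H:2](F)[O:3]1`

The two reactions shown share their class: either one, taken from left to right as drawn, is a hetero-Diels-Alder reaction of a diene with a heterodienophile.

Same in both: the left-hand side holds the same aldehyde, with C1 doubly bonded to O3 and an isopropyl group on C1, plus a four-carbon diene, its double bonds C7-C9 and C4-C2 joined through the single bond C9-C4. The right-hand side of each is one molecule, a six-membered ring running O3, C1, C7, C9, C4, C2 and back to O3.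

The right-hand side has two bonds that the left-hand side lacks: C7-C1 forms and C2-O3 forms. C7-C9, C4-C2 and C1-O3 each drop to a single bond, and C9-C4 rises to a double bond, the one double bond of the ring.

The changed group: the hydrogen member has a hydrogen on C2 where the fluoro member has a fluorine. In the hydrogen member C2 is a methylene end of the diene. In the fluoro member the fluorine sits directly on C2 on the left-hand side, at the end of the diene, on an atom whose bonds change. On the right-hand side it stands on that same atom, a ring carbon bonded to O3 and C4. The fluoro member's ring has stereocentres at C1 and C2, the hydrogen member's one at C1.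

Reactants and products keep the structures optimised at B3LYP-D3(BJ)/def2-SVP, at whichever level their energy is computed; only the level changes; the reaction energies stay electronic and in the gas phase; lower means more negative or less positive, and a lower member is named only where the two differ by more than 1.0 kcal/mol; a reaction energy is, for both members, the difference between the separate, relaxed molecules of the two sides, left-hand side subtracted from right-hand side.

The hydrogen member has a reaction energy of -25.9 kcal/mol at B3LYP-D3(BJ)/def2-SVP, the fluoro member one of -34.0 kcal/mol, so that the fluoro member lies 8.1 kcal/mol lower.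

At B3LYP-D3(BJ)/def2-TZVP the reaction energy of the hydrogen member is -19.0 kcal/mol and that of the fluoro member -27.6 kcal/mol; the fluoro member's reaction energy is the lower of the two, by 8.6 kcal/mol.

The fluoro member's reaction energy less the hydrogen member's equals the energy of an exchange on paper, in which the fluoro member's reaction runs forwards and the hydrogen member's backwards.

On going from B3LYP-D3(BJ)/def2-SVP to B3LYP-D3(BJ)/def2-TZVP the reaction energy of the hydrogen member shifts by +6.9 kcal/mol, the one of the fluoro member by +6.4 kcal/mol; the difference reads -8.1 kcal/mol at B3LYP-D3(BJ)/def2-SVP and -8.6 kcal/mol at B3LYP-D3(BJ)/def2-TZVP and so changes by 0.5 kcal/mol.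

Within the class (527 counted pairs from 530 reactions), one reaction energy shifts by 6.7 kcal/mol and a pair's difference by 0.4 kcal/mol (median sizes); in eight pairs out of ten the difference changes by 1.0 kcal/mol at most; a lower member is named at B3LYP-D3(BJ)/def2-SVP in 381 pairs; at B3LYP-D3(BJ)/def2-TZVP that member stays lower in 360, gives way in 2, and the call is too close in 19; that count includes this pair.

On a further pair from this class, the difference at B3LYP-D3(BJ)/def2-SVP serves as the estimate at B3LYP-D3(BJ)/def2-TZVP, to within 1.0 kcal/mol eight times out of ten; the lower member stays the lower in 360 of 381 pairs that can be ranked; for a single reaction energy the median shift is 6.7 kcal/mol, two times the difference's 0.4 kcal/mol or more; the 1.0 kcal/mol reflects how the differences scatter, not how accurate either level is.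

This pair: a change of 0.5 kcal/mol in the difference, within the 1.0 kcal/mol that covers eight pairs in ten; at B3LYP-D3(BJ)/def2-SVP as at B3LYP-D3(BJ)/def2-TZVP, the lower reaction energy belongs to the fluoro member.

How often such an estimate holds was counted on some computed cases of the class; for further cases it may hold less often.

On the same geometries the more reliable ωB97M-V/def2-TZVP gives reaction energies of -26.7 kcal/mol for the hydrogen member and -36.2 kcal/mol for the fluoro member.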